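The question is what happens along the path of `C1CC1[N+:4](=[CH2:5])[O-:8].C[C:6](C=O)=[CH2:2]>>C[C@@:6]1(C=O)[O:8][N:4](C2CC2)[CH2:5][CH2:2]1`: which bonds change, in what order, where the transition state lies and how high it stands.

The structures come first. In `C1CC1[N+:4](=[CH2:5])[O-:8]`, N4 is the middle atom of the dipole: it carries the formal positive charge and a cyclopropyl group, and it stands between C5, a methylene end, and O8, which carries the formal negative charge. In `C[C:6](C=O)=[CH2:2]`, C2 is a methylene end with only hydrogens on it, while C6 bears both substituents, a methyl group and a formyl group. As drawn, from left to right, this step is a 1,3-dipolar cycloaddition of a nitrone to an alkene.

Two bonds form, each joining one end of the dipole to one end of the double bond: C5-C2 forms, and O8-C6 forms. C5-N4 drops to a single bond, and so does C2-C6. N4-O8 is drawn single on both sides. The product `C[C@@:6]1(C=O)[O:8][N:4](C2CC2)[CH2:5][CH2:2]1` holds a five-membered ring. That ring runs through O8, N4, C5, C2 and C6, with the cyclopropyl group still on N4 and the methyl and formyl groups still on C6. The formal charges of the dipole are gone from the drawing. The transition state in the calculation is endo, with formyl as the reference group, and s-cis.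

The timing of the two new bonds is the next matter, and it needs a measure. Bond orders are Wiberg bond orders in the IAO basis and charges are IAO charges. Do C5-C2 and O8-C6 change together or one after the other? Along the path C5-C2 changes before O8-C6. In the calculation, along the path the bonds change in one stage.

The saddle point comes next. Where does the transition state lie? 39% of the stretch of the path in which the bonds change lies before the transition state. How far have the forming bonds come there? The two forming bonds have made 33% of their change in bond order at the transition state, on average: by that measure (under 40% early, over 60% late) it is early; where it lies on the way, in per cent of the stretch, is another measure. Which of C5-C2 and O8-C6 has come further at that point? At the transition state, C5-C2 is further along than O8-C6.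

Heights are the remaining part of the answer. Energies are given in electronic energy at B3LYP-D3(BJ)/def2-SVP in the gas phase and a barrier is counted from the complex of the two partners, unless something else is named. How high does the transition state stand? The calculation puts it at a barrier of 10.0 kcal/mol in electronic energy above the complex of the two partners at B3LYP-D3(BJ)/def2-SVP in the gas phase. Beside it stands a barrier of 14.3 kcal/mol in electronic energy above the complex of the two partners at ωB97M-V/def2-TZVP//B3LYP-D3(BJ)/def2-SVP in the gas phase.

The atoms to watch next are C5 and C2, then O8 and C6. The point at 49% of the stretch of the path in which the bonds change has an electronic energy at B3LYP-D3(BJ)/def2-SVP in the gas phase of 8.0 kcal/mol above the complex of the two partners, with 1.87 Å for C5-C2 (bond order 0.66), 2.30 Å for O8-C6 (0.27).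

Then O8 and C6 are the atoms to look at once more, with C5 and C2 beside them. The point at 98% of that stretch has an energy of -12.7 kcal/mol, with 1.55 Å for C5-C2 (bond order 0.97), 1.56 Å for O8-C6 (0.82).

From the point at 98% of that stretch the energy has 6.5 kcal/mol yet to fall to the minimum at the product end of the path. The step as a whole has a reaction energy that comes to -19.2 kcal/mol in electronic energy between the minima at the two ends of the path at B3LYP-D3(BJ)/def2-SVP in the gas phase.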